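Take nothing on trust, and begin with what is drawn at the reactant end of the path: `Clc1ccc(/[CH:9]=[S+:1]/[O-:8])cc1` and `CS[C:6]#[CH:3]`. In the sulfine, C9 carries a hydrogen and the chlorophenyl ring and is doubly bonded to S1; S1 bears a formal positive charge and is singly bonded to O8, which bears a formal negative charge. In the alkyne, a triple bond joins C3, which carries the terminal hydrogen, to C6, which carries the methylthio group. The step as drawn is `Clc1ccc(/[CH:9]=[S+:1]/[O-:8])cc1.CS[C:6]#[CH:3]>>CS[C:6]1=[CH:3][C@@H:9](c2ccc(Cl)cc2)[S:1][O:8]1`. The step drawn here, read from left to right, is a 1,3-dipolar cycloaddition of a sulfine (a thiocarbonyl oxide) to an alkyne.

What does the drawing commit us to? The product holds a ring of five atoms, running C6, C3, C9, S1, O8 and back to C6. Two bonds form: C9-C3, which joins the carbon bearing the chlorophenyl ring to the carbon bearing the hydrogen, and O8-C6, which joins the oxygen to the carbon bearing the methylthio group. C9-S1 drops to a single bond, and C3-C6 is drawn as a double bond in the product. O8-S1 is drawn single on both sides, so the drawing is silent on that bond. S1 and O8 carry no formal charges in the product. All of this is bookkeeping; the drawing gives no energies and no timing, and those have to come from the calculation.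

The level is B3LYP-D3(BJ)/def2-SVP in the gas phase and the energies are given in electronic energy, unless something else is named; a barrier is counted from the complex of the two partners. The bond orders are of Wiberg's kind, in the IAO basis.

Where does the transition state lie? The transition state comes at 21% of the stretch of the path in which the bonds change. Which distances separate C9 from C3 and O8 from C6 at that spot? At 21% of the stretch of the path in which the bonds change the electronic energy at B3LYP-D3(BJ)/def2-SVP in the gas phase is 13.9 kcal/mol above the complex of the two partners, with C9-C3 at 1.99 Å (bond order 0.46), O8-C6 at 3.06 Å (0.12). And how high is the barrier that C9 and C3 have to pass? The calculation gives a barrier in electronic energy above the complex of the two partners at B3LYP-D3(BJ)/def2-SVP in the gas phase that comes to 13.9 kcal/mol, and beside it stands a barrier in electronic energy above the complex of the two partners at ωB97M-V/def2-TZVP//B3LYP-D3(BJ)/def2-SVP in the gas phase that comes to 21.7 kcal/mol.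

Do C9-C3 and O8-C6 change in step, or does one wait for the other? Along the path O8-C6 lags behind C9-C3. And is there a resting place on the way, a minimum of its own between the changes at C9 and at O8? The path runs in two stages through a single transition state, with no minimum between them.

How close have O8 and C6 come further along? At 75% of the stretch of the path in which the bonds change the electronic energy at B3LYP-D3(BJ)/def2-SVP in the gas phase is 5.0 kcal/mol below the complex of the two partners, with C9-C3 at 1.54 Å (bond order 0.95), O8-C6 at 2.08 Å (0.51). The point at 75% of that stretch is not the path's end: its energy stands 47.4 kcal/mol above the minimum at the product end of the path. In the calculation the step carries a -52.4 kcal/mol reaction energy in electronic energy between the minima at the two ends of the path at B3LYP-D3(BJ)/def2-SVP in the gas phase. A basis as small as def2-SVP describes oxidised sulfur poorly. B3LYP-D3(BJ)/def2-SVP puts this step's reaction energy too low: on the same geometries ωB97M-V/def2-TZVP gives -46.2 kcal/mol.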